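On seeing the structures, the forecaster thought of a fragmentation in which a methyl group shifts. The reactant is `C[C:6](N)([O:2][N:9]=O)[CH3:1]`, and the products are `C[C:6](N)=[O:2]` and `O=[N:9][CH3:1]`. In the reactant C6 carries two methyl groups, an amino group and the oxygen O2, and O2 is bonded to the nitrogen N9. Set beside the products, the drawing shows four changes. C6-C1 breaks. O2-N9 breaks. C1-N9 forms. C6-O2 rises to a double bond. The four reacting atoms C6, C1, N9 and O2 form a ring of four atoms at the saddle point.

The forecaster reasoned that the amino group on C6 would support the growing carbonyl group. It reasoned that the amino lone pair would push electron density toward C6 and would thereby help to loosen the bond to the departing methyl group. The methyl carbon was expected to carry some carbanion-like character toward the nitroso nitrogen. Against these helps, the forecaster argued that the geometry would be demanding. The methyl group would have to bridge C6 and N9 across the oxygen in a four-centre arrangement. The forecaster held that a saturated migrating carbon could not use a p orbital to stabilise the bridging position. It also expected that a good part of the oxygen-nitrogen cleavage would have to occur while the new carbon-nitrogen bond was still poorly formed. From these points the forecaster inferred its value for the barrier.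

For the geometry, the forecaster expected the carbon-carbon bond to be considerably stretched at the saddle point. The oxygen-nitrogen bond should be stretched to a smaller extent, since the forecaster judged that bond to be long and weak already in the reactant. On the position of the saddle point, the forecaster thought that the energy released would pull it toward the reactant side. It reasoned that the need to break the carbon-carbon bond would hold it near the middle, so its guess was central.

Now the geometry of the four-membered ring. The calculation gives lengths of 2.23 Å for C1-N9 and 2.11 Å for C6-C1 and 1.81 Å for O2-N9 at the transition state. How far each bond has come is read from bond orders, and here by bond order is meant the Wiberg bond order in the IAO basis, by charge the IAO charge, at B3LYP-D3(BJ)/def2-SVP on the data set's geometries. The calculation gives a C6-C1 bond order of 0.44 at the transition state, an O2-N9 bond order of 0.49 and a C1-N9 bond order of 0.32. The bond between C6 and O2 shows a C6-O2 bond order of 1.22. On the shares of change of the two breaking bonds: C6-C1 stands at 55% of its change in bond order, and O2-N9 stands at 58% of its change in bond order. For the forming bond, C1-N9 stands at 31% of its change in bond order. Comparing the two breaking bonds, O2-N9 and C6-C1 are about equally far along at the transition state. Averaged over the ring, the three forming and breaking bonds have made 48% of their change in bond order on average at the transition state. The charges give C1 with a charge of -0.51 e and N9 with a charge of 0.25 e.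

The question of height comes next, and for it a convention is needed: the level is B3LYP-D3/TZVP in the gas phase and the energies are given in electronic energy, unless something else is named; a barrier is counted from the reactant as the data set optimised it on its own. The energies are the RGD1 data set's own, at B3LYP-D3/TZVP; the set assigned the saddle point to this reaction with a trained classifier and reports no path followed from it at a DFT level; bond orders and charges are ours, at B3LYP-D3(BJ)/def2-SVP on the data set's geometries. The calculation gives a barrier of 49.1 kcal/mol in electronic energy at B3LYP-D3/TZVP in the gas phase (above the reactant as the data set optimised it on its own). For the balance between the two sides it gives a reaction energy of -7.5 kcal/mol in electronic energy at B3LYP-D3/TZVP in the gas phase (between the molecules of the two sides, each as the data set optimised it on its own). The way back has a 56.5 kcal/mol reverse barrier in electronic energy at B3LYP-D3/TZVP in the gas phase (above the separate products, each as the data set optimised it on its own).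

The verdicts can now be placed item by item. On the height: the blind forecast of 45.0 kcal/mol for the barrier in electronic energy at B3LYP-D3/TZVP in the gas phase (above the reactant as the data set optimised it on its own) came out 4.1 kcal/mol too low. On the carbon-carbon bond: the blind forecast of 2.15 Å for C6-C1 at the transition state came out 0.04 Å too long, which counts as a hit. On the oxygen-nitrogen bond: the forecast of 1.80 Å for O2-N9 came out 0.01 Å too short, which counts as a hit. On the position of the saddle point: the blind forecast that the transition state would be central holds: this is a central transition state.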